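How do I read this step from its structures, and how far does its barrier depend on the kind of calculation behind it?

Start with what is drawn: `CS[C:8](=[S:9])[O:4][C@H:1](C(=O)C(F)(F)F)[CH3:5]>>CS[C:8]([SH:9])=[O:4].O=C(C(F)(F)F)[CH:1]=[CH2:5]`. As drawn, from left to right, this step is a Chugaev elimination.

There is one reactant, and there are two products. In the reactant, C1 is a stereocentre carrying one hydrogen, the methyl carbon C5, the oxygen O4 and a ketone carbonyl, whose other side bears a trifluoromethyl group. That ketone carbonyl and its trifluoromethyl group stand outside the bonds that change. O4 links C1 to C8, and C8 is a thiocarbonyl carbon: it holds S9 by a double bond and also bears a methylthio group. H5 is one of the three hydrogens on C5. Now follow the chain C5, C1, O4, C8, S9: it holds five heavy atoms, with H5 on C5 at one end and S9 at the other.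

H5-C5 breaks and H5-S9 forms, and S9 now bears that hydrogen. C1-O4 breaks as well. C5-C1 rises to a double bond; C1 keeps its ketone carbonyl, and C5 is now a methylene end. O4-C8 rises to a double bond and C8-S9 drops to a single bond, leaving C8 with O4, S9 and the methylthio group. At the saddle point, the reacting atoms S9, H5, C5, C1, O4 and C8 form a ring of six atoms, with the ketone carbonyl s-cis to the forming C5-C1 double bond.

On geometries from B3LYP-D3(BJ)/def2-SVP throughout: electronic energies in the gas phase, with barriers from the reactant at its lowest located minimum. From B3LYP/def2-SVP to B3LYP-D3(BJ)/def2-SVP this step's barrier goes from 37.6 kcal/mol to 35.9 kcal/mol: by -1.7 kcal/mol. Among the 94 steps of its class computed alike the median move is -0.5 kcal/mol; between -1.6 kcal/mol and +0.8 kcal/mol lie eight of ten: this step lies under the lower end of that span. Between B3LYP/def2-SVP and B3LYP-D3(BJ)/def2-SVP the class's median move is small, -0.5 kcal/mol: on a next step of this class computed alike it is the allowance that counts: 1.3 kcal/mol around the barrier at B3LYP/def2-SVP with the median added, as in eight of ten or more of these steps. For this step too the sum came within the allowance: 37.1 kcal/mol, 1.2 kcal/mol from its barrier at B3LYP-D3(BJ)/def2-SVP; the allowance is the longer of the span's two sides, so a step beyond the span's nearer end can still lie within the allowance; without the median added the miss is 1.7 kcal/mol; this step is itself among the 94 steps counted.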